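Bonds to track in `O=[C:9]1[O:3][CH:4](O)[CH2:2]1>>O[CH:4]=[CH2:2].O=[C:9]=[O:3]`: C2-C9, C4-O3, C4-C2 and C9-O3. The bonds that change in this step: a carbon-carbon bond breaks, a carbon-oxygen bond breaks, a carbon-carbon single bond becomes a double bond and a carbon-oxygen single bond becomes a double bond; the members of its class, steps that start from one molecule, drawn from two public data sets and recomputed here, share this pattern. For the class it counts which bonds change and which of them share an atom, nothing else in the molecule; no member has more than 9 non-hydrogen atoms.

The reactant `O=[C:9]1[CH2:2][CH:4](O)[O:3]1` is a four-membered lactone: the ring runs C9, O3, C4, C2 and back to C9. C9 is the carbonyl carbon of the ring, double-bonded to its exocyclic oxygen and singly bonded to the ring oxygen O3. C4 is a ring carbon with one hydrogen and a hydroxyl group, bonded to O3 and C2. C2 is a methylene carbon between C4 and C9. One molecule stands on the left and two on the right, so the ring has to open at two places. C2-C9 breaks, which takes the methylene carbon off the carbonyl carbon, and C4-O3 breaks, which takes the ring oxygen off the hydroxyl-bearing carbon. The two fragments are vinyl alcohol, `[CH2:2]=[CH:4]O`, and carbon dioxide, `O=[C:9]=[O:3]`. New in them: C4-C2 rises to a double bond, with the hydroxyl group on C4 and two hydrogens on C2, and C9-O3 rises to a double bond, leaving C9 with two double bonds to oxygen and no other neighbours.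

One level throughout, B3LYP-D3(BJ)/def2-SVP, gas phase, geometries and harmonic frequencies included; in this class one molecule passes through the saddle point; each barrier is taken from the minimum at the reactant end of the path. Vibrations keep half a quantum each even at absolute zero: the zero-point energy; its change on the way to the saddle point goes into the barrier. In electronic energy the barrier is 28.3 kcal/mol, with zero-point energy 26.2 kcal/mol: this step's correction comes to -2.1 kcal/mol. In the 90 steps counted for this class the median correction is -3.1 kcal/mol, four in five from -4.0 kcal/mol to -2.4 kcal/mol; this step's correction lies over that range. On a further step of the class take 3.1 kcal/mol off the electronic barrier and keep a margin of 0.9 kcal/mol: that held in at least four of five counted steps. Here: 28.3 kcal/mol less 3.1 kcal/mol leaves 25.2 kcal/mol, against 26.2 kcal/mol computed: 1.0 kcal/mol apart, outside the margin.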